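`C[C:5]1(C)[O:3][CH:2]=[C:6]1C1CCC1>>C[C:5](C)=[C:6](C1CCC1)[CH:2]=[O:3]`

`COC(=O)c1ccc([C:6]2=[CH:2][O:3][C:5]2(C)C)cc1>>COC(=O)c1ccc([C:6]([CH:2]=[O:3])=[C:5](C)C)cc1`

The two reactions drawn here belong to one class: read from left to right, each is a four-electron ring opening of a 2H-oxete.

Same in both: the ring and everything on it, apart from one group. The ring has four members, one oxygen and three carbons. C5 carries two methyl groups and is bonded to O3; O3 is bonded to C2, which carries one hydrogen; C2 is double-bonded to C6; C6 closes the ring back to C5. The bond that breaks is O3-C5, between the oxygen and the dimethyl carbon, and that opens the ring. No new bond forms between atoms that were apart. As drawn, O3-C2 rises to a double bond, C2-C6 drops to a single bond and C6-C5 rises to a double bond.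

The one changed group sits on C6. C6 keeps its three neighbours, C2, C5 and the group, and it is bonded directly to C5, one end of the breaking bond. In the cyclobutyl member the group is a saturated four-membered carbon ring, attached through one of its ring carbons. In the 4-(methoxycarbonyl)phenyl member it is a benzene ring attached through one carbon, with a methyl ester at the ring position opposite that attachment.

Each product is an open-chain aldehyde: C2 is the aldehyde carbon and O3 its oxygen. C2 stays on C6, and C6 is double-bonded to C5, which still holds its two methyl groups. The changed group stays on C6, intact.

Each structure is optimised at B3LYP-D3(BJ)/def2-SVP, and the harmonic frequencies are computed on it at the same level; the level and the medium stay the same throughout: B3LYP-D3(BJ)/def2-SVP, in the gas phase; for either member a barrier is the height above the reactant at its lowest located minimum; which barrier is the lower is said only for gaps over 1.0 kcal/mol; a zero-point-corrected energy holds the electronic energy and the zero-point energy of the harmonic vibrations.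

In electronic energy one finds a barrier of 26.4 kcal/mol for the cyclobutyl member and of 24.0 kcal/mol for the 4-(methoxycarbonyl)phenyl member: the two lie 2.4 kcal/mol apart, and the 4-(methoxycarbonyl)phenyl member has the lower barrier.

In the zero-point-corrected energy, the cyclobutyl member has a barrier of 24.6 kcal/mol and the 4-(methoxycarbonyl)phenyl member one of 22.2 kcal/mol, a gap of 2.4 kcal/mol with the 4-(methoxycarbonyl)phenyl member as the lower.

From electronic energy to the zero-point-corrected energy the cyclobutyl member's barrier moves by -1.8 kcal/mol and the 4-(methoxycarbonyl)phenyl member's by -1.8 kcal/mol: taken as the 4-(methoxycarbonyl)phenyl member's barrier less the cyclobutyl member's, the gap is -2.4 kcal/mol before the change and after, the same to the tenth.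

With 368 pairs of 264 reactions of this class counted, 1.8 kcal/mol is the median size of a barrier's move and 0.1 kcal/mol that of a gap's; eight of ten gaps move by 0.3 kcal/mol or less; 296 of the pairs have a gap that is called in electronic energy: in the zero-point-corrected energy the order is kept in 291 of these, turned round in none and too close to call in 5; this pair is one of those counted.

When a further pair of the class is taken up, what the gap is in electronic energy serves as the estimate in the zero-point-corrected energy, and eight of ten stay within 0.3 kcal/mol of that; a single barrier is another matter: its median move, 1.8 kcal/mol, is at least twice the gap's, 0.1 kcal/mol; these numbers are on the change of the kind of energy alone, not on how true the harmonic treatment is.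

The gap of this pair moves by 0.0 kcal/mol, which lies within the 0.3 kcal/mol that covers eight cases of ten; and the order stands: the lower barrier is the 4-(methoxycarbonyl)phenyl member's in electronic energy and in the zero-point-corrected energy.

How often such an estimate holds was counted on some computed cases of the class; for further cases it may hold less often.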